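`CCC/[N:7]=[C:5](\C)[CH:1]=[C:6](C)[CH3:3]>>CCC[NH:7]/[C:5](C)=[CH:1]\[C:6](C)=[CH2:3]`

`C[C:6]([CH3:3])=[CH:1]/[C:5](C)=[N:7]/c1ccc(Br)cc1>>C[C:6](=[CH2:3])/[CH:1]=[C:5](/C)[NH:7]c1ccc(Br)cc1`

The two reactions drawn here belong to one class: read from left to right, each is a [1,5] sigmatropic shift of hydrogen from a methyl group, cis to the imine carbon and facing the lone pair of nitrogen, to the nitrogen of a 1-azadiene, giving a dienamine.

What stays the same in the propyl member and the 4-bromophenyl member is the chain that reacts. N7 is double-bonded to C5, C5 carries a methyl group and is joined to C1, C1 is double-bonded to C6, and C6 carries two methyl groups, one of which is C3. Each starting molecule is thus an imine built on this chain, with N7 at one end. The hydrogen H3 starts on C3 and ends on N7, so H3-C3 breaks and H3-N7 forms. The double bonds move along the chain: C5-N7 drops to a single bond, C1-C5 rises to a double bond, C6-C1 drops to a single bond, and C3-C6 rises to a double bond. The methyl group on C5 and the other methyl group on C6 are drawn unchanged. The one group that is changed stands directly on N7, the atom that takes up H3: a propyl group in the propyl member, a 4-bromophenyl group in the 4-bromophenyl member. None of its own bonds is drawn as forming or breaking. In the 4-bromophenyl member, the bromine sits on the ring carbon opposite the one attached to N7. Each product is a dienamine, with the former H3 on the amine nitrogen N7 and a methylene end at C3.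

All barriers here come from one level, B3LYP-D3(BJ)/def2-SVP, in the gas phase; the zero of both barriers is the reactant at its lowest located minimum; each structure is optimised at B3LYP-D3(BJ)/def2-SVP, and the harmonic frequencies are computed on it at the same level; at 1.0 kcal/mol or less a gap counts as too close to call; 298.15 K and 1 atm, ideal gas, are the conditions of the free energies.

In electronic energy the barrier is 23.6 kcal/mol for the propyl member and 24.9 kcal/mol for the 4-bromophenyl member; the propyl member's is the lower by 1.3 kcal/mol.

The barriers in free energy are 22.3 kcal/mol for the propyl member and 23.1 kcal/mol for the 4-bromophenyl member; at 0.8 kcal/mol apart the two are too close to call.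

The change from electronic energy to free energy moves the propyl member's barrier by -1.3 kcal/mol and the 4-bromophenyl member's by -1.8 kcal/mol; the gap, the 4-bromophenyl member's barrier less the propyl member's, goes from +1.3 kcal/mol to +0.8 kcal/mol: a move of 0.5 kcal/mol.

Over 188 counted pairs, made of 146 reactions of this class, the sizes of the moves have these medians: 1.9 kcal/mol for a barrier, 0.3 kcal/mol for a gap; for eight of ten gaps the move is 0.7 kcal/mol or less; taken over the 106 pairs whose gap is called in electronic energy: the same order in free energy in 91, the other order in none, too close to call in 15; this pair is one of those counted.

Turning to a further pair of the class, the estimate of the gap in free energy is the gap in electronic energy, to within 0.7 kcal/mol in eight cases of ten; a single barrier is another matter: its median move, 1.9 kcal/mol, is at least twice the gap's, 0.3 kcal/mol; these numbers are on the change of the kind of energy alone, not on how true the harmonic treatment is.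

This pair's own move of the gap, 0.5 kcal/mol, lies within the 0.7 kcal/mol that covers eight cases of ten; the propyl member has the lower barrier in electronic energy; in free energy the two are too close to call.

How often such an estimate holds was counted on some computed cases of the class; for further cases it may hold less often.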